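`C1CC1[N+:1](=[CH2:7])[O-:4].CO[C:8](C)=[CH2:5]>>CO[C@@:8]1(C)[O:4][N:1](C2CC2)[CH2:7][CH2:5]1`

`C1CC1[N+:1](=[CH2:7])[O-:4].C[C:8](C(F)(F)F)=[CH2:5]>>C[C@@:8]1(C(F)(F)F)[O:4][N:1](C2CC2)[CH2:7][CH2:5]1`

Each of the two reactions drawn here, read from left to right, is a 1,3-dipolar cycloaddition of a nitrone to an alkene.

Both reactions share one dipole: the nitrone, whose nitrogen N1 carries a cyclopropyl group, a formal positive charge, a double bond to the methylene carbon C7 and a single bond to the oxygen O4, which bears a formal negative charge. Each partner is an alkene with a terminal methylene carbon C5 doubly bonded to C8, and C8 carries a methyl group in both. The remaining substituent on C8 is a methoxy group in the methoxy member and a trifluoromethyl group in the trifluoromethyl member. That group is the one change between the members, and it stands directly on a reacting atom. In both members two bonds form: C7-C5 joins the methylene ends, and O4-C8 joins the nitrone oxygen to the substituted alkene carbon. C7-N1 drops to a single bond, and C5-C8 drops to a single bond. No pair of atoms bonded in the reactants is separated in the products. Each product is an isoxazolidine, a saturated five-membered ring running O4, N1, C7, C5, C8. N1 keeps the cyclopropyl group, and the formal charges are gone. C8 is now a ring carbon bonded to O4, C5, the methyl group and the varied group, and it is a stereocentre.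

At 1.0 kcal/mol or less a gap counts as too close to call; for either member a barrier is the height above the separated molecules; all barriers here are electronic energies in the gas phase; both levels use one set of geometries, optimised at B3LYP-D3(BJ)/def2-SVP. For the methoxy member the barrier at B3LYP-D3(BJ)/def2-SVP is 8.2 kcal/mol, for the trifluoromethyl member it is 5.1 kcal/mol; the trifluoromethyl member's is the lower by 3.1 kcal/mol. At B3LYP-D3(BJ)/def2-TZVP one finds a barrier of 13.9 kcal/mol for the methoxy member and of 11.6 kcal/mol for the trifluoromethyl member; the trifluoromethyl member's is the lower by 2.3 kcal/mol. With the change of level the methoxy member's barrier moves by +5.7 kcal/mol and the trifluoromethyl member's by +6.5 kcal/mol; the trifluoromethyl member's barrier less the methoxy member's makes a gap of -3.1 kcal/mol before the change and of -2.3 kcal/mol after, a move of 0.8 kcal/mol. Over 436 counted pairs, made of 554 reactions of this class, 5.5 kcal/mol is the median size of a barrier's move and 0.5 kcal/mol that of a gap's; eight of ten gaps move by 1.0 kcal/mol or less; 321 of the pairs have a gap that is called at B3LYP-D3(BJ)/def2-SVP: at B3LYP-D3(BJ)/def2-TZVP the order is kept in 289 of these, turned round in 2 and too close to call in 30; this pair is among those counted. Where a further pair of the class comes in, take the gap at B3LYP-D3(BJ)/def2-SVP as the estimate of the gap at B3LYP-D3(BJ)/def2-TZVP, usually to within 1.0 kcal/mol; the barriers themselves move at least twice as far: 5.5 kcal/mol in the median against 0.5 kcal/mol; what is counted is what the change of level does to a pair's gap, not the error of either level. Worked on this pair: a move of 0.8 kcal/mol, within the allowance of 1.0 kcal/mol; the order of the two holds, with the trifluoromethyl member the lower at B3LYP-D3(BJ)/def2-SVP as at B3LYP-D3(BJ)/def2-TZVP.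

How often such an estimate holds was counted on some computed cases of the class; for further cases it may hold less often.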